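`C[C:2]#[N+:8][N-:4][C:5](c1ccccc1Cl)=[O:9]`

A methyl group sits on C2 and a phenyl ring, with a chlorine next to its point of attachment, sits on C5 in `C[C:2]#[N+:8][N-:4][C:5](c1ccccc1Cl)=[O:9]>>C[c:2]1[n:8][n:4][c:5](-c2ccccc2Cl)[o:9]1`. C2 is joined by a triple bond to N8, which carries the formal positive charge. N8 is bonded to N4, which carries the formal negative charge. N4 is bonded to C5, and C5 holds O9 as a carbonyl oxygen.

Which atoms meet? Read along the chain and C2 stands at one end, O9 at the other. A bond between those two ends closes a ring, so the methyl group and the chlorinated phenyl ring both end up as substituents on that ring. The step drawn here, read from left to right, is a ring closure of an N-acyl nitrile imine to a 1,3,4-oxadiazole.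

Which bonds change on the drawing? C2-O9 forms, and it is the one new bond. C5-O9 drops to a single bond, and N4-C5 gains double-bond character. C2-N8 is drawn as a triple bond on the left and as a ring bond on the right. The product holds a five-membered ring and carries no formal charges.

How high is the saddle point on the way to that ring? Energies are given in electronic energy at ωB97M-V/def2-TZVP//B3LYP-D3(BJ)/def2-SVP in the gas phase, unless something else is named, and a barrier is counted from the reactant at its lowest located minimum. The calculation finds a barrier of 4.5 kcal/mol in electronic energy above the reactant at its lowest located minimum at ωB97M-V/def2-TZVP//B3LYP-D3(BJ)/def2-SVP in the gas phase.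

From where else can this climb be counted? The path has a minimum of its own at its reactant end, and that minimum is a starting point in its own right. Counted from there, the computed saddle point stands at a barrier of 4.5 kcal/mol in electronic energy above the minimum at the reactant end of the path at ωB97M-V/def2-TZVP//B3LYP-D3(BJ)/def2-SVP in the gas phase.

Does the height stay put when other methods price the same structures? Keeping the structures of the saddle point and of the minima on both sides as B3LYP-D3(BJ)/def2-SVP gave them, the barrier in electronic energy above the reactant at its lowest located minimum in the gas phase is 6.3 kcal/mol at B3LYP-D3(BJ)/def2-SVP, 6.7 kcal/mol at M06-2X/6-31G(d), 5.8 kcal/mol at ωB97X-D/6-311+G(d,p), 6.1 kcal/mol at ωB97X-D/def2-TZVP and 4.5 kcal/mol at ωB97M-V/def2-TZVP.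

How does each of these compare with the method that produced the geometries? The comparison runs one method at a time. To begin with, set against B3LYP-D3(BJ)/def2-SVP, M06-2X/6-31G(d)//B3LYP-D3(BJ)/def2-SVP moves the barrier, counted from the reactant at its lowest located minimum, by 0.4 kcal/mol, which counts as about the same, both in electronic energy in the gas phase. Next, set against B3LYP-D3(BJ)/def2-SVP, ωB97X-D/6-311+G(d,p)//B3LYP-D3(BJ)/def2-SVP moves the barrier, counted from the reactant at its lowest located minimum, by 0.5 kcal/mol, which counts as about the same, both in electronic energy in the gas phase. Last, set against B3LYP-D3(BJ)/def2-SVP, ωB97X-D/def2-TZVP//B3LYP-D3(BJ)/def2-SVP moves the barrier, counted from the reactant at its lowest located minimum, by 0.2 kcal/mol, which counts as about the same, both in electronic energy in the gas phase.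

Where does the step lead? It ends at the closed ring, `Cc1nnc(-c2ccccc2Cl)o1`, with the charges of the open chain gone from the drawing. The computed ring closure shows a -33.6 kcal/mol reaction energy in electronic energy between the minima at the two ends of the path at B3LYP-D3(BJ)/def2-SVP in the gas phase. The same step carries a -41.7 kcal/mol reaction energy in electronic energy between the minima at the two ends of the path at ωB97M-V/def2-TZVP//B3LYP-D3(BJ)/def2-SVP in the gas phase.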